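`[H]/N=[C:2]1\[C:9](=O)[NH:1][CH:7]1O`

Which of the bonds C7-C2, N1-C9, C9-C2 and C7-N1 have to be made and which broken in `[H]/N=[C:2]1\[C:9](=O)[NH:1][CH:7]1O>>[H]/[N:1]=[CH:7]/O.N=[C:2]=[C:9]=O`? What changes in this step is this: a carbon-carbon bond breaks, a carbon-nitrogen bond breaks, a carbon-carbon single bond becomes a double bond and a carbon-nitrogen single bond becomes a double bond; the class of this step holds steps that start from one molecule, taken from two public data sets and computed anew, that share one pattern of such changes with it. For the class it counts which bonds change and which of them share an atom, nothing else in the molecule; no member has more than 9 non-hydrogen atoms.

C7-C2 and N1-C9 break, and C9-C2 and C7-N1 each rise to a double bond. The reactant is a single ring, which runs from C2 to C9, on to N1, on to C7 and back to C2. C2 bears an imino group outside the ring, joined to it by a double bond, and it carries no hydrogen. C9 bears a carbonyl oxygen. N1 bears one hydrogen and stands between C9 and C7, and with C9 and its oxygen it makes up an amide unit. C7 bears one hydrogen and a hydroxyl group. The two bonds that break lie opposite each other in the ring, and the reactant gives two open-chain molecules. At the saddle point the reacting atoms form a ring of four atoms. In one product, C7, with its hydrogen and hydroxyl group, is double-bonded to N1, which bears its hydrogen. The other product is a cumulated chain, in which C2, with its imino group, is double-bonded to C9, and C9 bears the carbonyl oxygen.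

The two barriers told here count from the minimum at the reactant end of the path; in this class one molecule passes through the saddle point; all at B3LYP-D3(BJ)/def2-SVP in the gas phase, the geometries and harmonic frequencies too. No vibration is ever at rest; what all of them keep at absolute zero is the zero-point energy, and its change enters the barrier. With zero-point energy the barrier of this step reads 60.4 kcal/mol, in electronic energy 63.9 kcal/mol: they differ by the correction, -3.5 kcal/mol. 77 steps of the class are counted: their median correction is -3.1 kcal/mol, and four of five run from -3.9 kcal/mol to -1.9 kcal/mol; this step's correction lies inside that range. An estimate for a further step of the class: its electronic barrier with 3.1 kcal/mol taken off, give or take 1.2 kcal/mol; at least four counted steps in five bear that out. Here: 63.9 kcal/mol less 3.1 kcal/mol leaves 60.8 kcal/mol, against 60.4 kcal/mol computed: 0.4 kcal/mol apart, inside the margin.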